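`C[CH:2]=[N+:7]=[N-:1].Fc1cccc(C[C:8]#[CH:4])c1`

Let us start with a ring on the board, five atoms around it: C2, N7, N1, C4 and C8. Three of them come from one molecule and two from the other, and the two gaps between the molecules are where we put the chalk. Here is the reaction as drawn, with those labels on the atoms: `C[CH:2]=[N+:7]=[N-:1].Fc1cccc(C[C:8]#[CH:4])c1>>C[C@H:2]1[N:7]=[N:1][CH:4]=[C:8]1Cc1cccc(F)c1`. As drawn, from left to right, this step is a 1,3-dipolar cycloaddition of a diazo compound to an alkyne.

We read the left side slowly. In the molecule that brings three ring atoms, C2 carries a methyl group and a hydrogen, C2 is double-bonded to N7, N7 is double-bonded to N1, and the formal charges are plus on N7 and minus on N1. In the other molecule, C4 and C8 are joined by a triple bond; C4 carries a hydrogen, and C8 carries a methylene group that leads to a benzene ring with a fluorine atom on it.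

Now the right side. Reading round the drawn ring, we pass C2, N7, N1, C4 and C8 and come back to C2. Two bonds form, C2-C8 and N1-C4. C2-N7 drops to a single bond. C8-C4 is a double bond in the drawn ring, and the formal charges are gone. The methyl group stays on C2 and the methylene group stays on C8, so these two groups sit on neighbouring ring atoms. C2 now has four different neighbours.

We are ready to walk along the path, from the two molecules to the ring. For this walk, energies are given in electronic energy at B3LYP-D3(BJ)/def2-SVP in the gas phase, unless something else is named, and a barrier is counted from the complex of the two partners. The bond orders are of Wiberg's kind, in the IAO basis and the charges are IAO charges.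

We watch the two gaps, C2-C8 and N1-C4. Once 26% of the stretch of the path in which the bonds change lies behind, the electronic energy at B3LYP-D3(BJ)/def2-SVP in the gas phase has come to 16.2 kcal/mol above the complex of the two partners; C2-C8 measures 2.35 Å (bond order 0.22), N1-C4 measures 2.37 Å (0.20). Where does the transition state lie? The transition state is reached at 32% of the stretch of the path in which the bonds change. How high does it stand? The calculation finds a barrier of 16.8 kcal/mol in electronic energy above the complex of the two partners at B3LYP-D3(BJ)/def2-SVP in the gas phase. Beside that figure we place a barrier of 18.9 kcal/mol in electronic energy above the complex of the two partners at ωB97M-V/def2-TZVP//B3LYP-D3(BJ)/def2-SVP in the gas phase. How far have the two forming bonds come at that point? At the transition state the two forming bonds stand, on average, at 26% of their change in bond order; under 40% counts as early and over 60% as late, so it is early; the per cent of the stretch measures something else, the place on the way.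

We go on along the path and look again at C2 with C8 and at N1 with C4. Once 52% of the stretch of the path in which the bonds change lies behind, the electronic energy at B3LYP-D3(BJ)/def2-SVP in the gas phase has come to 8.9 kcal/mol above the complex of the two partners; C2-C8 measures 2.01 Å (bond order 0.61), N1-C4 measures 2.11 Å (0.53). At 52% of that stretch the path is not yet at its end: the energy there lies 59.6 kcal/mol above the minimum at the product end of the path. Across the step we have a reaction energy in electronic energy between the minima at the two ends of the path at B3LYP-D3(BJ)/def2-SVP in the gas phase that comes to -50.7 kcal/mol.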